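Each reacting atom carries its own set of groups, and the reaction as drawn shows them: `O=[C:2]=[C:9](F)F.FC(F)(F)[C:8]#[CH:5]>>O=[C:2]1[C:9](F)(F)[C:8](C(F)(F)F)=[CH:5]1`. The step drawn here, read from left to right, is a [2+2] cycloaddition of a ketene with an alkyne to a cyclobutenone. The ketene `O=[C:2]=[C:9](F)F` reacts through C2 and C9: C2 is the central carbon, double-bonded to both oxygen and C9, and C9 bears two fluorines. The alkyne `[CH:5]#[C:8]C(F)(F)F` reacts through the two carbons of its triple bond: C8 bears the trifluoromethyl group, and C5, the terminal carbon, bears a hydrogen. Two bonds form: C9-C8 links the difluorinated carbon to the carbon with the trifluoromethyl group, and C2-C5 links the carbon with the oxygen to the terminal alkyne carbon. C9-C2 drops to a single bond. C5-C8, triple in the alkyne, is double in the product `O=[C:2]1[CH:5]=[C:8](C(F)(F)F)[C:9]1(F)F`. New in that product is a four-membered ring of C2, C9, C8 and C5: C2 is now a carbonyl carbon within the ring, C9 has four single bonds, two of them to fluorine, and the ring double bond has the trifluoromethyl group on C8 and the hydrogen on C5. Both barriers are electronic energies in the gas phase, counted from the separated molecules, on geometries from B3LYP-D3(BJ)/def2-SVP. From M06-2X/def2-TZVP to ωB97M-V/def2-TZVP this step's barrier goes from 14.0 kcal/mol to 13.8 kcal/mol: by -0.2 kcal/mol. For that change the class's median is -0.7 kcal/mol over 73 steps computed alike; eight of ten lie between -1.5 kcal/mol and +0.1 kcal/mol; this step lies inside that span. The class moves by -0.7 kcal/mol in the median, by less than its allowance; on a single step the median may help or not; for a next step of this class computed alike, add the class's median to its barrier at M06-2X/def2-TZVP and allow 0.8 kcal/mol either way for the barrier at ωB97M-V/def2-TZVP: it held in eight of ten or more of these steps. With nothing added this step's barriers at M06-2X/def2-TZVP and at ωB97M-V/def2-TZVP lie 0.2 kcal/mol apart; the class's median added gives a sum of 13.3 kcal/mol, 0.5 kcal/mol away: within the allowance; on this step the median added makes the miss larger, not smaller. This step is one of the 73 steps counted.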